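Which bonds have to be made and broken, between which labelled atoms, in the step `C[c:5]1[n:7][n:6][n:2](-c2cccc(-c3ccc(Cl)cc3)c2)[n:4]1>>C[C:5]#[N+:4][N-:2]c1cccc(-c2ccc(Cl)cc2)c1.[N:7]#[N:6]`? The step drawn here, read from left to right, is a loss of dinitrogen from a 2-substituted tetrazole to a nitrile imine. The bonds to break are C5-N7 and N2-N6. No bond between atoms that start apart has to be made. The reactant is built on a five-membered ring of one carbon and four nitrogens, and it is drawn without formal charges. The ring atoms run C5, N7, N6, N2, N4 and back to C5. C5 is the ring carbon and carries a methyl group. N2 carries an aryl group: a phenyl ring joined to N2 through one of its carbons, with a second phenyl ring at the meta position to that link. This second phenyl ring has a chlorine para to its own link. N4, N6 and N7 carry no substituent. N6 and N7 make up one product, the dinitrogen, where N6-N7 is drawn as a triple bond and neither atom has any other partner. C5, N4 and N2 make up the other product, the nitrile imine, an open chain. There C5 holds the methyl group, and C5-N4 is drawn as a triple bond. N4 has a formal positive charge, while N2 has a formal negative charge and holds the aryl group. Every barrier is taken from the reactant at its lowest located minimum; a solvent model enters by single points alone, on the geometries optimised in the gas phase; one level serves throughout, B3LYP-D3(BJ)/def2-SVP, and the energies are electronic. This step's barrier is 40.0 kcal/mol in a conductor-like polarizable continuum model of acetonitrile and 40.7 kcal/mol in the SMD (solvation model based on density) continuum model of acetonitrile; that makes a shift of +0.7 kcal/mol. With 274 steps of this class counted, the median of the shifts is +1.1 kcal/mol, and +0.7 kcal/mol to +1.3 kcal/mol is the span of eight in ten; this step, itself counted, lies at the lower edge of that span. Where a further step of this class comes in, the barrier in the conductor-like model of acetonitrile plus 1.1 kcal/mol serves as the estimate of the one in the SMD model of acetonitrile, in most cases within 0.4 kcal/mol, the farthest that the span runs from its median; the margin is on the shift alone, not on how true either model is. Worked through for this step, 40.0 kcal/mol plus 1.1 kcal/mol equals 41.1 kcal/mol; in the SMD model of acetonitrile the calculation finds 40.7 kcal/mol; the gap, 0.4 kcal/mol, lies inside the margin; without the 1.1 kcal/mol of the rule the gap is 0.7 kcal/mol.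

How often such an estimate holds was counted on some computed cases of the class; for further cases it may hold less often.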